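In `CC(C)/[CH:7]=[S+:2]/[O-:1].COC(=O)O[CH:3]=[CH2:9]>>COC(=O)O[C@@H:3]1[C@H:7](C(C)C)[S:2][O:1][CH2:9]1`, C7 carries a hydrogen and an isopropyl group and is drawn double-bonded to S2. S2 bears a formal positive charge and holds O1, which bears a formal negative charge. In the partner, C3 carries a hydrogen and the methoxycarbonyloxy group, and C9 is a methylene end. Two bonds form, C7-C3 and O1-C9. C7-S2 drops to a single bond, and C3-C9 drops to a single bond. The drawn product contains a ring of five atoms: C3, C7, S2, O1 and C9. The step drawn here, read from left to right, is a 1,3-dipolar cycloaddition of a sulfine (a thiocarbonyl oxide) to an alkene. This sulfine has two forms, and this step starts from the one with the larger group on carbon across from the oxygen; its barrier and reaction energy count from that form alone.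

The saddle point discussed here is the endo transition state, in which the reacting atoms form a ring of five atoms. One saddle point can carry several correct barriers, and the structures leave the values open. How high does it stand above the two separated molecules? What height does each kind of energy assign to it, and what does the choice of standard state do to that height?

To begin with the height itself, what follows is electronic energy at ωB97M-V/def2-TZVP on geometries from B3LYP-D3(BJ)/def2-SVP in the gas phase, with each barrier counted from the separated molecules, wherever nothing else is named. Starting from the bare electronic energy, the calculation gives a 21.6 kcal/mol barrier above the separated molecules, in electronic energy at ωB97M-V/def2-TZVP//B3LYP-D3(BJ)/def2-SVP in the gas phase.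

Zero-point energy is the vibrational energy that a molecule retains even in its lowest quantum state. With that term included, the saddle point carries a 23.2 kcal/mol barrier above the separated molecules, in electronic energy with zero-point energy at ωB97M-V/def2-TZVP//B3LYP-D3(BJ)/def2-SVP in the gas phase. The next kind of energy yields a 22.4 kcal/mol barrier above the separated molecules, in enthalpy at ωB97M-V/def2-TZVP//B3LYP-D3(BJ)/def2-SVP in the gas phase. Free energy comes after that, and the calculation arrives at a 37.0 kcal/mol barrier above the separated molecules, in free energy (harmonic, 1 atm) at ωB97M-V/def2-TZVP//B3LYP-D3(BJ)/def2-SVP in the gas phase. A separate treatment of the low modes, with the standard state kept, brings a 37.6 kcal/mol barrier above the separated molecules, in free energy (low modes after Grimme, 1 atm) at ωB97M-V/def2-TZVP//B3LYP-D3(BJ)/def2-SVP in the gas phase.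

The standard state is the remaining choice on this path. With the harmonic treatment, the other standard state gives a 35.1 kcal/mol barrier above the separated molecules, in free energy (harmonic, 1 M) at ωB97M-V/def2-TZVP//B3LYP-D3(BJ)/def2-SVP in the gas phase. Its counterpart with the low-mode treatment is a 35.7 kcal/mol barrier above the separated molecules, in free energy (low modes after Grimme, 1 M) at ωB97M-V/def2-TZVP//B3LYP-D3(BJ)/def2-SVP in the gas phase.

What remains is where the step leads, the ring drawn on the right. The step shows a reaction energy that comes to -33.2 kcal/mol between the minima at the two ends of the path, in electronic energy at B3LYP-D3(BJ)/def2-SVP in the gas phase. The step also shows a reaction energy that comes to -27.8 kcal/mol between the minima at the two ends of the path, in electronic energy at ωB97M-V/def2-TZVP//B3LYP-D3(BJ)/def2-SVP in the gas phase.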